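`C[C:4](C)=[N+:6]=[N-:2].C/[CH:8]=[CH:7]/C>>C[C:4]1(C)[N:6]=[N:2][C@H:7](C)[C@H:8]1C`

`C[C:4](C)=[N+:6]=[N-:2].CS/[CH:8]=[CH:7]/C>>CS[C@@H:8]1[C:4](C)(C)[N:6]=[N:2][C@H:7]1C`

One class holds both reactions shown: taken from left to right as drawn, either one is a 1,3-dipolar cycloaddition of a diazo compound to an alkene.

Same on both left-hand sides of the methyl member and the methylthio member: the diazo compound, a chain of C4, N6 and N2 with two methyl groups on C4, C4 double-bonded to N6, N6 double-bonded to N2, a formal positive charge on N6 and a formal negative charge on N2. Next to it on the left stands an alkene, C8 double-bonded to C7, with a methyl group on C7. The right-hand side of each is one molecule with a ring of five atoms: C4, N6, N2, C7, C8. Its N6 and N2 hold no formal charge. In both reactions C4-C8 forms and N2-C7 forms, two new bonds that the left-hand side lacks. C4-N6 drops to a single bond, and C8-C7 drops to a single bond. The one changed group sits on C8: a methyl group in the methyl member, a methylthio group, bound through sulfur, in the methylthio member. On the left-hand side it is a substituent on an alkene carbon; on the right-hand side, on a ring carbon bonded to C4 and C7. On both sides it stands directly on an atom whose bonds change.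

One definition serves both members: right-hand side less left-hand side, taken between the separate, relaxed molecules of the two sides; reactants and products keep their gas-phase structures, and the solvent model is applied to these in a single-point calculation; what is compared throughout is the electronic reaction energy at B3LYP-D3(BJ)/def2-SVP; two reaction energies within 1.0 kcal/mol of each other are too close to call; otherwise the more negative one is named as the lower.

The reaction energies in the gas phase are -35.2 kcal/mol (the methyl member) and -34.0 kcal/mol (the methylthio member): the methyl member is lower in reaction energy by 1.2 kcal/mol.

The methyl member has a reaction energy of -36.3 kcal/mol in a conductor-like polarizable continuum model of toluene, the methylthio member one of -34.9 kcal/mol; the methyl member's reaction energy is the lower of the two, by 1.4 kcal/mol.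

Run the methylthio member's reaction forwards and the methyl member's backwards, on paper: the energy of that exchange is the methylthio member's reaction energy less the methyl member's.

Putting the conductor-like model of toluene in place of the gas phase shifts the methyl member's reaction energy by -1.1 kcal/mol and the methylthio member's by -0.9 kcal/mol; that takes the difference from +1.2 kcal/mol to +1.4 kcal/mol: a change of 0.2 kcal/mol.

In this class, where 132 pairs of 150 reactions are counted, the median sizes are 0.9 kcal/mol for the shift of a reaction energy and 0.3 kcal/mol for the change of a difference; in eight pairs out of ten the change stays at 0.7 kcal/mol or less; 92 pairs can be ranked in the gas phase, and in the conductor-like model of toluene the ranking is unchanged in 88, reversed in none and lost, as too close, in 4; this pair was itself counted.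

If a further pair from the class is to be judged, take the difference as it stands in the gas phase and use that value in the conductor-like model of toluene: eight pairs out of ten stay within 0.7 kcal/mol; the ranking is kept in 88 of 92 ranked pairs; one reaction energy alone shifts by 0.9 kcal/mol in the median, at least double the 0.3 kcal/mol of a difference; what is measured is the change of medium, not the error of the continuum model.

Carried over unchanged, this pair's difference would be off by 0.2 kcal/mol, within the 0.7 kcal/mol allowed; and the methyl member keeps the lower reaction energy from the gas phase to the conductor-like model of toluene.

How often such an estimate holds was counted on some computed cases of the class; for further cases it may hold less often.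

B3LYP-D3(BJ)/def2-SVP puts the gas-phase reaction energies too high: on the same geometries ωB97M-V/def2-TZVP gives -42.9 kcal/mol for the methyl member and -41.5 kcal/mol for the methylthio member.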